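Two bonds have to be made in `CC(C)[C:8](C)=[C:2]=O.FC(F)[CH:7]=[O:1]>>CC(C)[C@:8]1(C)[C:2](=O)[O:1][C@@H:7]1C(F)F`: C8-C7 forms between the ketene's end carbon and the aldehyde carbon, and C2-O1 forms between the ketene's carbonyl carbon and the aldehyde oxygen. C8-C2 drops to a single bond, and C7-O1 drops to a single bond. The partner on the left is a ketene, a chain of C8, C2 and an oxygen joined by two double bonds. C8 carries a methyl group and an isopropyl group, whose branching carbon stands directly on C8. The partner on the right is difluoroacetaldehyde. C7 carries one hydrogen and a difluoromethyl group, with both fluorines on the carbon next to C7, and O1 is its carbonyl oxygen. The product is a four-membered ring of C8, C2, O1 and C7, a lactone with C2 as its carbonyl carbon. C8 now bears four carbon neighbours, C7 now bears an oxygen, a hydrogen and two carbons, and both are drawn as stereocentres.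

This reaction's class has a card (a summary in numbers, counted over reactions of one class), which rests on 43 reactions of our own computing; each is, as drawn, a [2+2] cycloaddition of a ketene with a carbonyl compound to a beta-lactone; without exception they pair dichloroketene, or a ketene with a methyl group and a further group on its end carbon, with an aliphatic aldehyde. The setting: electronic energy, ωB97M-V/def2-TZVP//B3LYP-D3(BJ)/def2-SVP, the gas phase; a barrier is measured from the separated molecules. On the card the middle eight tenths of the barriers run from 14.8 kcal/mol to 26.1 kcal/mol, around a median of 20.5 kcal/mol. On its own members, one left out at a time, the card's estimate errs by 3.4 kcal/mol on the mean and stays within two kcal/mol for 37% of them. Made without this reaction, the estimate is 20.3 kcal/mol. Calculated, this reaction's barrier is 22.4 kcal/mol. This reaction's barrier falls inside the span of eight of ten of the card's barriers. At 2.1 kcal/mol too low, the estimate's miss is smaller than the card's mean error of 3.4 kcal/mol. At the saddle point, C8-C7: between 2.11 Å and 2.60 Å in eight of ten of the card's reactions, 2.39 Å by the card's estimate, 2.02 Å in the calculation; C2-O1: between 1.58 Å and 2.08 Å in eight of ten of the card's reactions, 1.86 Å by the card's estimate, 2.14 Å in the calculation.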